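Student: If I see only the two structures, how high would I put the barrier of this rearrangement, and what does the transition state look like?

Tutor: Let me begin with the forecaster's first thought on seeing the structures. The forecaster pictured the formyl carbon moving across from one carbon to another while a small ring closes in the same event. The forecaster reasoned that the amino group would make its carbon reach out toward the aldehyde carbon, mistaking the nitrogen-bearing carbon for the nucleophilic end, which in an enamine is the far carbon of the double bond. It reasoned that the electrons of the departing bond would then serve the neighbouring alkene carbon as the methylene swings in. On that mistaken premise the direction of electron flow looked helpful to the forecaster, but it thought that coordinating three bond changes around a three-membered ring in the making would be demanding. The forecaster also reasoned that the product would give up an enamine for a cyclopropane and a quaternary centre. From this it expected a barrier above that of ordinary intramolecular additions, and it expected the amino group to pull the value down somewhat from a pure hydrocarbon case. For the geometry the forecaster expected the breaking bond to be stretched but still holding, and it expected the ring-closing contact to be still long. The forecaster judged that the breaking and the forming would each stand near the middle, so it guessed a central transition state.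

Before the numbers, let us fix what the drawings say. The reactant is `C/[C:7](N)=[CH:6]/C[CH2:2][CH:3]=O` and the product is `C[C:7](N)([CH:3]=O)[CH:6]1C[CH2:2]1`. C3 is the aldehyde carbon, and C2 is the methylene next to it. C7 carries the amino group and a methyl group, and C6 is its partner in the double bond. On the way to the product C2-C3 breaks. C7-C3 forms, which puts the formyl group on the carbon that bears nitrogen. C2-C6 forms, and with the one methylene that already links C2 and C6 this closes the cyclopropane. C7-C6 drops to a single bond. At the saddle point the reacting atoms C2, C3, C7 and C6 make up a ring of four atoms.

Now to geometry. In the optimised reactant we start from C2-C3 measuring 1.50 Å at the reactant end of the path. Take the ring-closing contact at the saddle point, where the calculation finds C2-C6 measuring 1.94 Å at the transition state. On this distance, the forecast of 2.20 Å for C2-C6 is 0.26 Å longer than the calculated value. The bond that must let go of the formyl group comes next, and the saddle point has C2-C3 measuring 1.88 Å. The forecast of 2.05 Å for C2-C3 is 0.17 Å longer than the calculated value. The third distance in the set belongs to the arriving formyl carbon: C7-C3 at the transition state, 1.73 Å, is shorter than C2-C3, 1.88 Å.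

How far has each bond come? A convention is needed for that: bond orders are Wiberg bond orders in the IAO basis and charges are IAO charges, at B3LYP-D3(BJ)/def2-SVP. By this count, C7-C3 has made 69% of its change in bond order at the transition state, and C2-C3 has made 42% of its change in bond order. For the cyclopropane closure, C2-C6 has made 32% of its change in bond order. Putting the question to the whole set, on average the three forming and breaking bonds stand at 48% of their change in bond order. As to where the saddle point lies along the way, the blind forecast that the transition state would be central holds: the transition state is central. The structure is a true saddle point with a single imaginary frequency of 870i cm-1.

That leaves the energy you asked about. One more convention: barriers are counted from the minimum at the reactant end of the path; unless something else is named they are given in electronic energy, in the gas phase, at ωB97M-V/def2-TZVP//B3LYP-D3(BJ)/def2-SVP. The overall change from reactant to product comes out as a reaction energy of 11.6 kcal/mol in electronic energy between the minima at the two ends of the path at ωB97M-V/def2-TZVP//B3LYP-D3(BJ)/def2-SVP in the gas phase. The climb to the four-atom ring is a barrier of 77.4 kcal/mol in electronic energy above the minimum at the reactant end of the path at ωB97M-V/def2-TZVP//B3LYP-D3(BJ)/def2-SVP in the gas phase. Here the blind forecast of 43.0 kcal/mol for the barrier in electronic energy above the minimum at the reactant end of the path at ωB97M-V/def2-TZVP//B3LYP-D3(BJ)/def2-SVP in the gas phase lies 34.4 kcal/mol under the calculated value.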